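`C1CC1[C:8]#[N+:3][O-:5].CN(C)/[CH:7]=[CH:4]/C#N`

Two bonds have to be made in this step, C8-C4 and O5-C7, and none is broken outright. The partners are `[O-:5][N+:3]#[C:8]C1CC1`, whose C8 carries a cyclopropyl group and is joined through N3 to the negatively charged O5, and `CN(C)/[CH:7]=[CH:4]/C#N`, in which C7 bears the dimethylamino group and C4 the cyano group. In the product `CN(C)[C@@H:7]1[O:5][N:3]=[C:8](C2CC2)[C@H:4]1C#N` the triple bond C8-N3 drops to a double bond and the double bond C4-C7 drops to a single bond. Written with labels, the step is `C1CC1[C:8]#[N+:3][O-:5].CN(C)/[CH:7]=[CH:4]/C#N>>CN(C)[C@@H:7]1[O:5][N:3]=[C:8](C2CC2)[C@H:4]1C#N`. At the saddle point the reacting atoms form a ring of five atoms.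

What a review has to ask of such a case is narrow. How high is the barrier of this step, and how much does the number depend on the level at which it is evaluated? The saddle point and the minima on both sides were optimised once; every other level enters as a single point on those geometries. On conventions, the level is B3LYP-D3(BJ)/def2-SVP in the gas phase and the energies are given in electronic energy, unless something else is named; a barrier is counted from the separated molecules.

The shifts come before the absolute values. Within the geometry's own level the dispersion term can be taken apart from the rest: at B3LYP-D3(BJ)/def2-SVP, in electronic energy, the D3(BJ) dispersion term lowers the barrier, counted from the separated molecules, by 8.6 kcal/mol. Keeping the same functional with its dispersion term and exchanging the basis set is the next comparison: set against B3LYP-D3(BJ)/def2-SVP, B3LYP-D3(BJ)/def2-TZVP//B3LYP-D3(BJ)/def2-SVP raises the barrier, counted from the separated molecules, by 2.4 kcal/mol, both in electronic energy in the gas phase. Going to the other functional in the original basis set is the remaining one: set against B3LYP-D3(BJ)/def2-SVP, ωB97X-D/def2-SVP//B3LYP-D3(BJ)/def2-SVP raises the barrier, counted from the separated molecules, by 3.5 kcal/mol, both in electronic energy in the gas phase.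

What do the barriers themselves amount to? Nothing in these calculations ranks the four levels, and they concern this saddle point only. In the same order of levels, on the geometries optimised at B3LYP-D3(BJ)/def2-SVP, the saddle point's and those of the minima on both sides, the barrier in electronic energy above the separated molecules in the gas phase comes to 6.6 kcal/mol at B3LYP-D3(BJ)/def2-SVP, 15.2 kcal/mol at B3LYP/def2-SVP, 9.0 kcal/mol at B3LYP-D3(BJ)/def2-TZVP and 10.1 kcal/mol at ωB97X-D/def2-SVP.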